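`C[C:2](O)=[O:5].O[CH:3]=[CH2:6]`

Study note: the ring of reacting atoms at the saddle point holds four atoms, C2, C3, C6 and O5, and the reaction that brings them into it is `C[C:2](O)=[O:5].O[CH:3]=[CH2:6]>>C[C:2]1(O)[O:5][CH2:6][CH:3]1O`. The bonds that change in this step: a carbon-carbon bond forms, a carbon-oxygen bond forms, a carbon-carbon double bond becomes a single bond and a carbon-oxygen double bond becomes a single bond; the members of its class, steps that start from two molecules, drawn from a public data set and recomputed here, share this pattern. The sorting looks at the changing bonds and at which of them share an atom, at nothing beyond in the molecules; the members hold up to 10 non-hydrogen atoms.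

One molecule is acetic acid, `C[C:2](=[O:5])O`. Its carboxyl carbon C2 carries a methyl group and a hydroxyl group and is double-bonded to O5, the carbonyl oxygen. The other is vinyl alcohol, `[CH2:6]=[CH:3]O`, an enol. Its carbon-carbon double bond joins C3, which carries a hydroxyl group and one hydrogen, to C6, a methylene end with two hydrogens. Each molecule therefore brings one double bond and one hydroxyl group to the encounter. C2-C3 forms between the acid carbon and the hydroxyl-bearing enol carbon. O5-C6 forms between the carbonyl oxygen and the methylene end. C3-C6 drops to a single bond, and C2-O5 drops to a single bond. The product is an oxetane, a four-membered ring with one oxygen in it. What's new there: C2 is a saturated carbon bearing the methyl group and two oxygens, the hydroxyl oxygen and the ring oxygen O5; C3 now bears a carbon on each side besides its hydroxyl group and hydrogen; C6 is a methylene group bonded to O5.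

The two barriers are taken from the separated molecules; one level serves throughout, B3LYP-D3(BJ)/def2-SVP in the gas phase, for geometries and harmonic frequencies too; in this class two molecules meet at the saddle point. The zero-point energy is the vibrational energy left at absolute zero; the saddle point's share less the starting point's is added to the electronic barrier. The electronic barrier of this step, 71.0 kcal/mol, becomes 71.1 kcal/mol with zero-point energy: the correction amounts to +0.1 kcal/mol. 181 of this class's steps give a median correction of +1.0 kcal/mol; their middle four fifths span +0.1 kcal/mol to +2.0 kcal/mol; the step told here lies at the lower end of that range. On a further step of the class add 1.0 kcal/mol to the electronic barrier and keep a margin of 1.0 kcal/mol: that held in at least four of five counted steps. Here: 72.0 kcal/mol by the sum, 71.1 kcal/mol by the calculation: 0.9 kcal/mol apart, inside the margin.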